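Begin with the groups at the reacting atoms, and read them off this drawing: `CO[C:7]1=[CH:10][C@H:3]2[C:2](C(F)(F)F)=[CH:1][C@@H:11]1[C:8](=O)[O:6]2>>O=[C:8]=[O:6].CO[c:7]1[cH:11][cH:1][c:2](C(F)(F)F)[cH:3][cH:10]1`. As drawn, from left to right, this step is a retro-Diels-Alder loss of carbon dioxide from the bicyclic adduct of a 2-pyrone and an alkyne.

What sits at the reacting atoms? C11 and C3 are the two bridgeheads of the bicycle, and each carries one hydrogen. C8 is the carbonyl carbon of the lactone bridge, and O6 is the ring oxygen of that bridge. Next door to C11, on C7, you find the methoxy group. Next door to C3, on C2, you find the trifluoromethyl group. Both groups stand on double bonds: C7 is double-bonded to C10, and C2 to C1.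

Now, what are the molecules? On the left you have one: a six-membered carbon ring spanned by the lactone bridge. On the right you have two: carbon dioxide, `O=C=O`, and a benzene ring with the methoxy and trifluoromethyl groups para to each other, `COc1ccc(C(F)(F)F)cc1`.

Which bonds are gone? Two break, C11-C8 and C3-O6. And which are new? The product side joins no new pair of atoms. C8 and O6 end up in carbon dioxide, where O6-C8 rises to a double bond. In the carbon ring, C11-C1, C11-C7, C2-C3 and C3-C10 gain double-bond character. C1-C2 and C7-C10, drawn double on the left, are bonds of the benzene ring on the right.

The class is one in which one molecule becomes two; a single level serves throughout, B3LYP-D3(BJ)/def2-SVP in the gas phase, for geometries and harmonic frequencies too; a reaction energy here is the product side's energy less the reactant side's, taken between the separate, relaxed molecules of the two sides; 298.15 K, every species an ideal gas at 1 atm. For this step the calculation gives a reaction energy of -46.5 kcal/mol in electronic energy and of -60.8 kcal/mol in free energy: its correction is -14.3 kcal/mol. One molecule ends as two, so vibration has turned into free motion: the entropy term alone comes to -13.0 kcal/mol; zero-point energy and thermal enthalpy make up the other -1.3 kcal/mol of the correction. For the 8,144 computed steps of whatever class in which one molecule becomes two, the largest with 24 non-hydrogen atoms, the correction has a median of -15.1 kcal/mol, and four in five lie between -17.1 kcal/mol and -13.3 kcal/mol; a step of an unknown class can go by this: take 15.1 kcal/mol off its electronic reaction energy, give or take 2.0 kcal/mol. The margin is too narrow for some kinds of splitting, though, which take off about 18 kcal/mol. Set apart as this class, 367 counted steps show a median correction of -13.5 kcal/mol, with -14.4 kcal/mol to -12.9 kcal/mol for four in five; this step lies inside that range. For a further step of the class: take 13.5 kcal/mol off its electronic reaction energy to obtain the one in free energy; margin 0.9 kcal/mol, as far as that range reaches from the median; it is the correction's spread that the margin measures: how accurate the reaction energy is at this level is another matter. On this step, by the count of molecules alone, -46.5 kcal/mol less 15.1 kcal/mol gives -61.6 kcal/mol, 0.8 kcal/mol from the computed -60.8 kcal/mol: inside the count's margin of 2.0 kcal/mol. The class's rule, worked likewise: -46.5 kcal/mol less 13.5 kcal/mol gives -60.0 kcal/mol, 0.8 kcal/mol from the computed -60.8 kcal/mol, inside the class's margin of 0.9 kcal/mol; the two estimates are equally close.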